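`N(c1ccn(n1)C)C([C@@H](n1ncc2c1cccc2S(=O)(C1CC1)=O)[CH2:2][CH:7]1[CH2:6][CH2:4][O:3][CH2:1][CH2:5]1)=O`

Look first at the rings, and at how they are joined. A pyrazole carrying a methyl group on a ring nitrogen is bonded through its ring carbon to the nitrogen of an amide. The amide carbonyl sits on a methine carbon, and that carbon holds an indazole through a ring nitrogen. A sulfonyl group links a cyclopropane to the benzene half of the indazole. The same methine carbon also carries the methylene C2, and C2 is bonded to C7 of a tetrahydropyran.

`N(c1ccn(n1)C)C([C@@H](n1ncc2c1cccc2S(=O)(C1CC1)=O)[CH2:2][CH:7]1[CH2:6][CH2:4][O:3][CH2:1][CH2:5]1)=O`

Now find the moving part. You can trace it as C6-C4-O3-C1-C5-C7, a path around the ring through the oxygen, and C7 closes the circuit by its bond to C6. What does this path do? What happens here is a tetrahydropyran ring leaving its chair. The chair is the one in which C2 on C7 is equatorial. A chair lies at the start and a twist-boat at the end. Every energy you meet below has one origin. The origin of energies and structures is a neural network potential named OrbMol v2.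

The forecaster saw a saturated ether ring with a single substituent, the methylene C2, on C7 opposite O3, and took the chair with that group equatorial as the true low point. Leaving the chair meant, in the forecaster's view, crossing a half-chair-like region where several torsions approached eclipsing. The oxygen seemed likely to cut that cost, with fewer hydrogens to eclipse and a softer torsional profile about C4-O3 and C1-O3, and the barrier was therefore placed a little below that of the all-carbon ring. The tether at C7 lay far from the oxygen and looked set to stay pseudo-equatorial in the twist form, adding only a slight penalty. The amide, indazole and sulfone portion beyond C2 could swing away, the forecaster judged, with only a small gain or loss of contact with the ring. The ether's twist form also seemed somewhat cheaper than the carbocycle's, and that reasoning fixed the end point.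

What did the calculation find? Counting starts at the first minimum, in gas-phase electronic energy, unless said otherwise. The ring has to cross a 10.9 kcal/mol barrier in electronic energy. One initial conformer lies behind the barrier. The guess for the barrier in electronic energy, 10.5 kcal/mol, lay 0.4 kcal/mol too low. Counted from the start, the final form is 6.0 kcal/mol higher in electronic energy. The forecast of 5.5 kcal/mol for the end minus the start in electronic energy lay 0.5 kcal/mol too low. What happens once vibrations count? The ring then faces a free energy barrier of 10.5 kcal/mol at 298 K (low modes treated after Grimme). In free energy at 298 K, the end minus the start is 5.8 kcal/mol. The profile also holds a barrier of 4.9 kcal/mol in electronic energy for the way back. What stands behind these figures? The potential approximates ωB97M-V in def2-TZVPD. At the top of the barrier the ring's puckering amplitude comes to 0.58 Å; it is 0.56 Å in the chair and 0.78 Å in the twist-boat. This is the first leg of a ring inversion; the way on to the other chair was not computed.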